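Start with the groups on and next to the reacting atoms in `C[c:7]1[cH:9][cH:6]oc(=O)[cH:3]1.FC(F)(F)[C:5]#[CH:1]>>C[C:7]1=[CH:9][C@@H:6]2OC(=O)[C@H:3]1[CH:1]=[C:5]2C(F)(F)F`. The step drawn here, read from left to right, is a Diels-Alder reaction of a 2-pyrone with an alkyne.

The left side has two molecules. `C[c:7]1[cH:9][cH:6]oc(=O)[cH:3]1` is a six-membered lactone ring carrying a methyl group, and `[CH:1]#[C:5]C(F)(F)F` is a terminal alkyne carrying a trifluoromethyl group. In the pyrone, C3 bears a hydrogen and stands next to the lactone carbonyl. The methyl group sits on C7, one atom along the ring from C3. C6 bears a hydrogen and is bonded to the ring oxygen. On the alkyne, C1 bears the hydrogen and C5 bears the trifluoromethyl group.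

The right side is one molecule, `C[C:7]1=[CH:9][C@@H:6]2OC(=O)[C@H:3]1[CH:1]=[C:5]2C(F)(F)F`, a bridged bicyclic lactone. Two bonds are new there: C3-C1 joins the hydrogen-bearing end of the alkyne to the carbon beside the carbonyl, and C6-C5 joins the trifluoromethyl-bearing end to the carbon on the ring oxygen. In the drawing, no pair of bonded atoms comes apart. C1-C5 drops from a triple to a double bond, C3-C7 and C9-C6 each drop to a single bond, and C7-C9 rises to a double bond. C3 and C6 are the two bridgeheads of the product, each a stereocentre bearing a hydrogen.

Each reaction energy is the difference between the separate, relaxed molecules of the two sides: what the product side has, less what the reactant side has; energies, geometries and harmonic frequencies alike come from B3LYP-D3(BJ)/def2-SVP, gas phase; throughout this class two molecules become one. This step's reaction energy is -44.6 kcal/mol in electronic energy and -40.3 kcal/mol with zero-point energy: a correction of +4.3 kcal/mol. Every vibration keeps some energy even at absolute zero, its zero-point energy; one molecule made from two has more vibrations than the two had together. For the 22,029 computed steps of whatever class in which two molecules become one, the largest with 28 non-hydrogen atoms, +4.5 kcal/mol is the median correction, and from +3.4 kcal/mol to +5.6 kcal/mol lie four in five; where no class is known, add 4.5 kcal/mol to the electronic reaction energy and keep a margin of 1.1 kcal/mol. That count is mostly of cycloadditions, though, and a whole class of any kind can lie outside its margin. +4.1 kcal/mol is the median correction of 389 counted steps of this one class; four in five of them lie from +3.7 kcal/mol to +4.6 kcal/mol; the step told here stands inside that range. The finer rule puts the reaction energy with zero-point energy of a further step of the class at its electronic reaction energy plus 4.1 kcal/mol, margin 0.5 kcal/mol (how far that range reaches from its median); both margins are on the correction between the two kinds of energy, neither on the level's own error. On this step, by the count of molecules alone, -44.6 kcal/mol plus 4.5 kcal/mol gives -40.1 kcal/mol, 0.2 kcal/mol from the computed -40.3 kcal/mol: inside the count's margin of 1.1 kcal/mol. The class's rule on this step: -44.6 kcal/mol plus 4.1 kcal/mol gives -40.5 kcal/mol, 0.2 kcal/mol from the computed -40.3 kcal/mol, inside the class's margin of 0.5 kcal/mol; on this step neither rule is the closer.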